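`C=C/[CH:4]=[CH:8]\[CH:2]=[CH:5]/[CH2:7]C1CCC1>>C=C[CH2:4]/[CH:8]=[CH:2]\[CH:5]=[CH:7]\C1CCC1`

`C=C/[CH:4]=[CH:8]\[CH:2]=[CH:5]/[CH2:7]c1ccco1>>C=C[CH2:4]/[CH:8]=[CH:2]\[CH:5]=[CH:7]\c1ccco1`

The pair shown is made of two reactions of a single class: each time, from left to right as drawn, a [1,5]-sigmatropic hydrogen shift.

The single change between the two reactions is the group on C7: a cyclobutyl group in the cyclobutyl member, a 2-furyl group in the 2-furyl member. The cyclobutyl group is a saturated ring of four carbons; the 2-furyl group is a five-membered ring of four carbons and one oxygen, attached through a carbon next to the oxygen. On the left-hand side of each member stands an open-chain triene, with a vinyl group on C4, double bonds between C4 and C8 and between C2 and C5, and a methylene carbon, C7, at the end of the chain. On the right-hand side stands another open-chain triene, in which C4 is the methylene carbon, between the vinyl group and C8. The right-hand side has the H7-C4 bond, and the H7-C7 bond is gone. C7-C5 rises to a double bond, and so does C2-C8. C5-C2 drops to a single bond, and so does C8-C4. The changed group stands on the methylene carbon C7 on the left-hand side and on the alkene carbon C7 on the right-hand side: on each side, on an atom whose bonds change.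

Lower means further towards the negative; at 1.0 kcal/mol or less apart, two reaction energies are too close to call; either member's reaction energy is a difference between the reactant and the product, each at its lowest located minimum: right-hand side less left-hand side; the level B3LYP-D3(BJ)/def2-SVP and electronic energy are common to the four reaction energies; the four numbers rest on the structures optimised in the gas phase.

In the gas phase the cyclobutyl member shows a reaction energy of 4.9 kcal/mol, the 2-furyl member one of -1.7 kcal/mol: a difference of 6.6 kcal/mol, and the 2-furyl member lies lower.

Taken in a conductor-like polarizable continuum model of acetonitrile, the reaction energy is 5.0 kcal/mol in the cyclobutyl member's case and -1.6 kcal/mol in the 2-furyl member's: a difference of 6.6 kcal/mol, and the 2-furyl member lies lower.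

The difference, the 2-furyl member's reaction energy less the cyclobutyl member's, is itself a reaction energy: that of a formal exchange, the 2-furyl member's reaction run forwards and the cyclobutyl member's run backwards.

Between the gas phase and the conductor-like model of acetonitrile the shifts in reaction energy are +0.1 kcal/mol for the cyclobutyl member, +0.1 kcal/mol for the 2-furyl member; the difference is -6.6 kcal/mol both times: unchanged to the tenth.

In this class, where 206 pairs of 137 reactions are counted, this change of medium shifts a reaction energy by 0.3 kcal/mol and the difference within a pair by 0.3 kcal/mol, median sizes; in eight pairs out of ten the difference changes by at most 0.8 kcal/mol; of 120 pairs with a lower member in the gas phase, that member is still the lower in the conductor-like model of acetonitrile in 91, the other one in none, and the call is too close in 29; this pair was itself counted for the class.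

For one more pair from the class, carry the difference in the gas phase over unchanged; eight times out of ten the difference in the conductor-like model of acetonitrile lies within 0.8 kcal/mol of that; the ranking is kept in 91 of 120 ranked pairs; in this class one reaction energy alone shifts no more than a difference changes: 0.3 kcal/mol against 0.3 kcal/mol in the median; the 0.8 kcal/mol reflects how the differences scatter, not how accurate the continuum model is.

The rule holds exactly here: the difference is the same to the tenth at both settings; the 2-furyl member stays the lower member, in the gas phase and in the conductor-like model of acetonitrile.

How often such an estimate holds was counted on some computed cases of the class; for further cases it may hold less often.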